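The bonds to be made in `CCc1cccc([C:8]#[N+:7][S-:5])c1.Cl[C:1]#[CH:4]>>CCc1cccc(-[c:8]2[n:7][s:5][c:1](Cl)[cH:4]2)c1` are C8-C4 and S5-C1, and no bond is drawn as broken. In one reactant, C8 stands in a triple bond to N7 and carries a benzene ring with an ethyl group. N7 bears a formal positive charge and is joined to S5, which bears a formal negative charge. In the other reactant, C1 and C4 are joined by a triple bond, with chlorine on C1 and hydrogen on C4. C8 joins C4 and S5 joins C1, so a five-membered ring closes from C8, N7, S5, C1 and C4. C8-N7 and C4-C1, both drawn as triple bonds on the left, are bonds of that ring on the right. As drawn, from left to right, this step is a 1,3-dipolar cycloaddition of a nitrile sulfide to an alkyne.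

The saddle point of this step and the minima on both sides were optimised at B3LYP-D3(BJ)/def2-SVP. Each of the other levels named below is a single point on those same geometries. How high is the barrier at each of them? How far does each differ from the level of the geometry? And what reaction energy does each give?

For the numbers that come next, the level is B3LYP-D3(BJ)/def2-SVP in the gas phase and the energies are given in electronic energy, unless something else is named; a barrier is counted from the separated molecules. Start from the geometry's own level and leave it for the single points, one at a time. In electronic energy in the gas phase, the change from B3LYP-D3(BJ)/def2-SVP to B3LYP/6-31G(d)//B3LYP-D3(BJ)/def2-SVP raises the barrier, counted from the separated molecules, by 6.6 kcal/mol. The next two levels share one functional and differ in basis set. In electronic energy in the gas phase, the change from B3LYP-D3(BJ)/def2-SVP to M06-2X/6-311+G(d,p)//B3LYP-D3(BJ)/def2-SVP raises the barrier, counted from the separated molecules, by 4.4 kcal/mol. With the other basis set of that pair, in electronic energy in the gas phase, the change from B3LYP-D3(BJ)/def2-SVP to M06-2X/def2-TZVP//B3LYP-D3(BJ)/def2-SVP raises the barrier, counted from the separated molecules, by 5.6 kcal/mol. The remaining level has a functional of its own. In electronic energy in the gas phase, the change from B3LYP-D3(BJ)/def2-SVP to ωB97X-D/6-311+G(d,p)//B3LYP-D3(BJ)/def2-SVP raises the barrier, counted from the separated molecules, by 5.2 kcal/mol.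

Those are differences between levels. What remains is the height of the saddle point itself at each of them, in the same order. With the saddle point and the minima on both sides kept as optimised at B3LYP-D3(BJ)/def2-SVP, the barrier in electronic energy above the separated molecules in the gas phase comes to 8.5 kcal/mol at B3LYP-D3(BJ)/def2-SVP, 15.1 kcal/mol at B3LYP/6-31G(d), 12.9 kcal/mol at M06-2X/6-311+G(d,p), 14.1 kcal/mol at M06-2X/def2-TZVP and 13.7 kcal/mol at ωB97X-D/6-311+G(d,p).

Now the reaction energies, which compare the two ends of the step and leave the saddle point aside. At the geometry's own level, the calculation has a reaction energy in electronic energy between the separate, relaxed molecules of the two sides at B3LYP-D3(BJ)/def2-SVP in the gas phase that comes to -83.8 kcal/mol. The opening single point yields a reaction energy in electronic energy between the separate, relaxed molecules of the two sides at B3LYP/6-31G(d)//B3LYP-D3(BJ)/def2-SVP in the gas phase that comes to -78.1 kcal/mol. The pair that shares a functional gives a reaction energy in electronic energy between the separate, relaxed molecules of the two sides at M06-2X/6-311+G(d,p)//B3LYP-D3(BJ)/def2-SVP in the gas phase that comes to -82.8 kcal/mol and a reaction energy in electronic energy between the separate, relaxed molecules of the two sides at M06-2X/def2-TZVP//B3LYP-D3(BJ)/def2-SVP in the gas phase that comes to -82.9 kcal/mol. The remaining level closes the set with a reaction energy in electronic energy between the separate, relaxed molecules of the two sides at ωB97X-D/6-311+G(d,p)//B3LYP-D3(BJ)/def2-SVP in the gas phase that comes to -86.3 kcal/mol.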